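In `F[C:2][F:6].CC(C)(C(F)(F)F)[C:8]#[CH:1]>>CC(C)(C(F)(F)F)[C:8]1=[CH:1][C:2]1(F)[F:6]` the bonds that have to be made are C2-C1 and C2-C8. As drawn, from left to right, this step is an addition of a singlet carbene to an alkyne (a cyclopropene forms). No bond is drawn as broken. One molecule, `F[C:2][F:6]`, is difluorocarbene: its single carbon, C2, carries two fluorine atoms, one of them F6, and is drawn with these two bonds alone. The other molecule, `[CH:1]#[C:8]C(C)(C)C(F)(F)F`, is a terminal alkyne whose triple bond runs between C1 and C8. C1 is the terminal carbon and carries one hydrogen. C8 is attached to a quaternary carbon, and that carbon bears two methyl groups and a trifluoromethyl group. Neither molecule carries a formal charge, and the product carries none either. The product, `CC(C)([C:8]1=[CH:1][C:2]1(F)[F:6])C(F)(F)F`, has a new three-membered ring of C1, C2 and C8, with a double bond between C1 and C8 where the alkyne has its triple bond. C2 now bears two fluorine atoms and two ring carbons, C1 bears its hydrogen, and C8 bears the quaternary carbon. One level throughout, B3LYP-D3(BJ)/def2-SVP, geometries and harmonic frequencies included; 298.15 K, ideal gases at 1 atm each; in this class two molecules meet at the saddle point; each barrier is taken from the separated molecules. A free energy of activation holds more than the electronic barrier: the changes in zero-point energy and thermal enthalpy, and the entropy change times minus the temperature. The electronic barrier of this step, 2.8 kcal/mol, becomes 15.0 kcal/mol in free energy: the correction amounts to +12.2 kcal/mol. The entropy term alone comes to +11.6 kcal/mol: at the saddle point two molecules move as one unit, and free motion has turned into vibration. The class is counted over 112 steps: their median correction is +11.8 kcal/mol, and four in five of them fall between +10.7 kcal/mol and +12.6 kcal/mol; the step told here lies inside that range. On a further step of the class add 11.8 kcal/mol to the electronic barrier and keep a margin of 1.1 kcal/mol: that held in at least four of five counted steps. Applied here the rule yields 14.6 kcal/mol, the calculation 15.0 kcal/mol; that leaves 0.4 kcal/mol, which is inside the margin. B3LYP-D3(BJ)/def2-SVP puts this step's electronic barrier too low: on the same geometries ωB97M-V/def2-TZVP gives 11.9 kcal/mol.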